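What has to be made and what has to be broken on the way across `C[N+:3]([C-:2](C1CCCC1)[CH:1]=[CH2:6])=[CH2:7]>>C[N:3]1[C:2](C2CCCC2)=[CH:1][CH2:6][CH2:7]1`?

As drawn, from left to right, this step is a 1,5-electrocyclisation of a C-vinyl azomethine ylide.

Start with the bond that is new: C7-C6 forms, and it joins two methylene ends, each of which carries two hydrogens on the reactant side. No bond between the labelled atoms is gone from the drawing, yet the bonds around the new one are redrawn. N3-C7 drops to a single bond. C1-C6 drops to a single bond as well. C2-C1 rises to a double bond.

Now look at each molecule in turn. The reactant is open-chain at the reacting atoms. N3 bears the formal positive charge and a methyl group, and it is double-bonded to C7. C2, bonded to N3, bears the formal negative charge and a cyclopentyl group. C1 bears one hydrogen and links C2 to C6.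

The product is a neutral molecule with a five-membered ring that holds one nitrogen and four carbons. Its ring atoms are N3, C2, C1, C6 and C7, in that sequence, and the one double bond of the ring lies between C2 and C1.

Each reaction energy is taken between the reactant and the product, each at its lowest located minimum; both levels are run on one set of geometries, from B3LYP-D3(BJ)/def2-SVP; electronic energies in the gas phase are used throughout. This step's reaction energy reads -40.9 kcal/mol at B3LYP-D3(BJ)/def2-SVP and -48.8 kcal/mol at ωB97M-V/def2-TZVP: a shift of -7.9 kcal/mol. Over 124 counted steps of this class, the median shift is -6.4 kcal/mol and eight of ten fall between -8.1 kcal/mol and -3.9 kcal/mol; this step is among those counted and lies inside that span. For a further step in this class, take 6.4 kcal/mol off its reaction energy at B3LYP-D3(BJ)/def2-SVP to estimate the one at ωB97M-V/def2-TZVP, give or take 2.5 kcal/mol, that span's farthest reach from its median; such a margin covers the move from one level to the other and says nothing of the error left at the second. Worked on this step, -40.9 kcal/mol less 6.4 kcal/mol makes -47.3 kcal/mol; the value computed at ωB97M-V/def2-TZVP is -48.8 kcal/mol; the two values lie 1.5 kcal/mol apart, inside the margin.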